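Start with what the drawing gives you, the groups that sit on the reacting atoms, and read this step as drawn: `N[CH:8](O)[NH:3][CH:9](O)O>>N/[C:8](O)=[NH+:3]\[C-:9](O)O.[H][H]`. The steps classed with this one are steps that start from one molecule, taken from two public data sets and computed anew; they share one pattern of bonds with it: a hydrogen-hydrogen bond forms, two carbon-hydrogen bonds break and a carbon-nitrogen single bond becomes a double bond. Membership goes by the changing bonds and by which of them share an atom, not by what else the molecule bears; the largest member has 7 non-hydrogen atoms.

What do you have in front of you? The reactant is a single open chain with a nitrogen, N3, bridging two carbons. Look at C8: it carries an amino group, a hydroxyl group, the hydrogen H8 and N3. Now look at C9: it carries two hydroxyl groups, the hydrogen H9 and N3. N3 has one hydrogen of its own. Which hydrogens leave? One comes from each carbon flanking N3: the C8-H8 bond breaks and the C9-H9 bond breaks. Where do they go? H9-H8 forms, a new bond, and these two atoms make up the second product, a molecule of hydrogen. What is new in the other product? C8-N3 rises to a double bond, and formal charges appear. C8 now bears the amino group, the hydroxyl group and the double bond to N3. N3 bears a positive charge and its one hydrogen. C9 bears a negative charge and two hydroxyl groups, and its hydrogen is gone.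

The geometries come from B3LYP-D3(BJ)/def2-SVP; the barriers, electronic energies in the gas phase, count from the minimum at the reactant end of the path. This step's barrier reads 83.8 kcal/mol at M06-2X/def2-TZVP and 83.4 kcal/mol at ωB97M-V/def2-TZVP, a move by -0.4 kcal/mol. Over 49 steps of the class, computed alike, that change has a median of +0.1 kcal/mol; its middle eight tenths run from -0.5 kcal/mol to +0.5 kcal/mol: this step lies inside that span. In the median the class hardly moves, by +0.1 kcal/mol: what matters is the allowance; the barrier at ωB97M-V/def2-TZVP of a next step computed alike is estimated by its barrier at M06-2X/def2-TZVP with the class's median added, give or take 0.6 kcal/mol: eight of ten or more of the counted steps lay inside. Left as it stands, this step's 83.8 kcal/mol at M06-2X/def2-TZVP lies 0.4 kcal/mol from its barrier at ωB97M-V/def2-TZVP; once the median is added the distance is 0.5 kcal/mol (the sum: 83.9 kcal/mol): within the allowance; here the barrier at M06-2X/def2-TZVP taken as it is lies nearer than the sum. This step is one of the 49 steps counted.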